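`c1cccc(c1)-c1cc[c:4](cc1)[C:6](=[O:5])[NH:7][c:2]1[cH:1]c(-c2ccc(cc2)Cl)sc1C(=O)O`

The same atoms stay bonded to the same atoms on both sides of this step: a thiophene ring with an acid group next to C2, a chlorophenyl group on the far side of C1, and at C2 an amide nitrogen, N7, whose carbonyl carbon C6 carries a biphenyl group through C4. Here is the drawing: `c1cccc(c1)-c1cc[c:4](cc1)[C:6](=[O:5])[NH:7][c:2]1[cH:1]c(-c2ccc(cc2)Cl)sc1C(=O)O` The moving part reads straight off it: C6-N7. What happens here is a turn about the carbon-nitrogen bond of an N-aryl amide. Before the turn H7 stands on the side of O5, and after the turn C2 does. The energies and structures were obtained with OrbMol v2 (a neural network potential).

Before any number came back, the forecaster read the start as the disfavoured cis amide, with C2 and C4 on the same side of the C6-N7 axis, crowding each other and pushing one or both rings out of the amide plane. The end, the ordinary trans amide, looked better: the thiophene could lie nearly flat with the amide, N7-H7 could reach the neighbouring acid carbonyl, and the ring hydrogen on C1 could touch O5 weakly. The cis form might keep part of that hydrogen bond, but only with poorer planarity, so the forecaster placed the end clearly below the start. For the saddle point the forecaster pictured the nitrogen lone pair turned away from the carbonyl, which broke the amide resonance. That looked cheaper than in a simple alkyl amide, since the lone pair was already shared with the electron-poor thiophene and the carbonyl was already fed by the biphenyl ring. The gas phase also gave the polar ground state no surroundings to stabilise it, and the climb from the cis start was taken as the climb from the trans side minus the gap between the ends. Finally, the forecaster had nitrogen pyramidalising slightly at the transition state while C6-N7 lost its double-bond character and stretched.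

Counting starts at the first minimum, in gas-phase electronic energy. The turn has to climb a barrier of 10.1 kcal/mol. The path started from a single initial conformer. Counted from the start, the final form is 4.8 kcal/mol lower, and that form sits behind a barrier of 14.9 kcal/mol for the way back. For the barrier the forecast came to 13.0 kcal/mol, 2.9 kcal/mol too high. The guess for end minus start, -5.0 kcal/mol, turned out 0.2 kcal/mol too low. The potential approximates ωB97M-V/def2-TZVPD.

Geometry next, starting with the two groups on N7 as they swing around. The torsion O5-C6-N7-H7 runs from about 15° before the turn to 72° at the transition state and to about 175° after the turn. At the saddle point the torsion O5-C6-N7-C2 comes to -69°; it is about -165° before the turn and about -5° after the turn. At the saddle point both groups on N7 lean toward O5, one on each face of the carbonyl plane. Then the nitrogen and its link to the thiophene ring. The sum of the three bond angles at N7 reads about 350° at the saddle, against 360° before the turn and 360° after the turn. Before the turn the tilt about N7-C2, counted from flat, is about 25°, at the saddle point about 25°, after the turn about 0°. Only one of the two paths over the top was calculated. Over on the carbonyl side, O5 and C4 come up for reading. C6-O5 stands at 1.20 Å at the saddle, against 1.21 Å before the turn and 1.22 Å after the turn. Before the turn C6-C4 is 1.50 Å, at the saddle point 1.48 Å, after the turn 1.50 Å. C6-C4 turns as well on the way. Last on my page is the turning bond itself. C6-N7 is 1.39 Å before the turn, 1.44 Å in the transition state and 1.37 Å after the turn. The forecast of 1.44 Å for the axis at the saddle point met the computed value.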